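Which groups sit on the reacting atoms of this step, `[CH:3]#[N+:8][CH2-:9].C/[CH:6]=[CH:7]/[N+](=O)[O-]>>C[C@@H:6]1[CH2:9][N:8]=[CH:3][C@H:7]1[N+](=O)[O-]`?

As drawn, from left to right, this step is a 1,3-dipolar cycloaddition of a nitrile ylide to an alkene.

On the alkene, C6 carries a methyl group and C7 a nitro group, each beside one hydrogen, and the two groups are drawn trans across the double bond. On the ylide, C3 is a terminal carbon with one hydrogen, triply bonded to N8. N8 bears a formal positive charge, and C9, a methylene end, bears a formal negative one.

What is new on the product side? Two bonds form, C3-C7 and C9-C6. The product is one five-membered ring holding a single nitrogen.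

What is gone? No bond breaks as drawn. C7-C6 drops to a single bond, N8 keeps a double bond to C3, and the formal charges on N8 and C9 have disappeared. C6 and C7 are drawn as stereocentres.

Both levels are run on one set of geometries, from B3LYP-D3(BJ)/def2-SVP; the energies are electronic, in the gas phase; a reaction energy is the difference between the separate, relaxed molecules of the two sides. This step's reaction energy is -68.4 kcal/mol at B3LYP-D3(BJ)/def2-SVP and -74.4 kcal/mol at ωB97M-V/def2-TZVP; the shift is -6.0 kcal/mol. Among the 262 steps counted for this class, the shift has a median of -6.6 kcal/mol, eight of ten from -7.9 kcal/mol to -5.8 kcal/mol; among those counted, this step lies inside that span. With a further step of this class in hand, the reaction energy at ωB97M-V/def2-TZVP is estimated as the one at B3LYP-D3(BJ)/def2-SVP less 6.6 kcal/mol, usually to within 1.3 kcal/mol (how far that span reaches from its median); it is the shift's spread that the margin measures: how near either level comes to the true value is another matter. Worked on this step, -68.4 kcal/mol less 6.6 kcal/mol makes -75.0 kcal/mol, against -74.4 kcal/mol at ωB97M-V/def2-TZVP, 0.6 kcal/mol away, inside the margin.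

How often such an estimate holds was counted on some computed cases of the class; for further cases it may hold less often.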